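Read the drawing before anything else: `CCC/[CH:4]=[N+:9]1\CCC(=O)[N-:6]1.C[N:8]=[CH2:5]>>CCC[C@H:4]1[N:9]2CCC(=O)[N:6]2[N:8](C)[CH2:5]1`. On the left, C4 carries a propyl chain and one hydrogen and is double-bonded to N9, which bears the formal positive charge. N9 sits in a five-membered ring and is bonded directly to N6, which bears the formal negative charge and stands next to the ring's carbonyl group. In the partner, C5 is a methylene end and N8 carries a methyl group. The two new bonds are C4-C5 and N6-N8. C4-N9 drops to a single bond, and C5-N8 drops to a single bond.

The step drawn here, read from left to right, is a 1,3-dipolar cycloaddition of an azomethine imine to an imine. This way round is one of two ways in which these two partners could add; calculation alone does not settle which way such partners take in an experiment.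

What has to be known before anyone quotes a barrier for this step? How high is the saddle point, in which kind of energy, and counted from where? Does the figure move when the kind of energy or the level changes?

A convention comes before any figure: unless something else is named, an energy here is an electronic energy at ωB97M-V/def2-TZVP on geometries from B3LYP-D3(BJ)/def2-SVP in the gas phase and a barrier is counted from the separated molecules. The exo transition state has a barrier that comes to 14.5 kcal/mol above the separated molecules, in electronic energy at ωB97M-V/def2-TZVP//B3LYP-D3(BJ)/def2-SVP in the gas phase.

Is that bare figure the whole answer? The kinds of energy have to be taken in turn. Zero-point energy comes in next, and the calculation arrives at a barrier that comes to 16.2 kcal/mol above the separated molecules, in electronic energy with zero-point energy at ωB97M-V/def2-TZVP//B3LYP-D3(BJ)/def2-SVP in the gas phase. Enthalpy is the next kind to check, with a barrier that comes to 15.4 kcal/mol above the separated molecules, in enthalpy at ωB97M-V/def2-TZVP//B3LYP-D3(BJ)/def2-SVP in the gas phase.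

What of free energy? The harmonic treatment yields a barrier that comes to 29.4 kcal/mol above the separated molecules, in free energy (harmonic, 1 atm) at ωB97M-V/def2-TZVP//B3LYP-D3(BJ)/def2-SVP in the gas phase. The soft vibrations call for a second look. The treatment of low modes after Grimme gives each vibration an entropy between that of a harmonic oscillator and that of a free rotor, closer to the rotor the softer the vibration, while zero-point energy and enthalpy stay harmonic. That treatment yields a barrier that comes to 29.3 kcal/mol above the separated molecules, in free energy (low modes after Grimme, 1 atm) at ωB97M-V/def2-TZVP//B3LYP-D3(BJ)/def2-SVP in the gas phase.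

Which standard state is meant? For the harmonic treatment, the other standard state gives a barrier that comes to 27.5 kcal/mol above the separated molecules, in free energy (harmonic, 1 M) at ωB97M-V/def2-TZVP//B3LYP-D3(BJ)/def2-SVP in the gas phase. With the low modes after Grimme, the same standard state gives a barrier that comes to 27.4 kcal/mol above the separated molecules, in free energy (low modes after Grimme, 1 M) at ωB97M-V/def2-TZVP//B3LYP-D3(BJ)/def2-SVP in the gas phase.

What happens when the geometries stay and the level changes? With the saddle point and the minima on both sides kept as optimised at B3LYP-D3(BJ)/def2-SVP, the barrier in electronic energy above the separated molecules in the gas phase comes to 9.0 kcal/mol at B3LYP-D3(BJ)/def2-SVP, 16.7 kcal/mol at B3LYP/6-31G(d), 15.7 kcal/mol at ωB97X-D/def2-TZVP and 14.5 kcal/mol at ωB97M-V/def2-TZVP. Each of the other levels can be set against the one that made the geometries. For the first, going from B3LYP-D3(BJ)/def2-SVP to B3LYP/6-31G(d)//B3LYP-D3(BJ)/def2-SVP, in electronic energy in the gas phase, raises the barrier, counted from the separated molecules, by 7.7 kcal/mol. For the second, going from B3LYP-D3(BJ)/def2-SVP to ωB97X-D/def2-TZVP//B3LYP-D3(BJ)/def2-SVP, in electronic energy in the gas phase, raises the barrier, counted from the separated molecules, by 6.7 kcal/mol.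

Where does the step lead? It has a reaction energy of -5.2 kcal/mol between the minima at the two ends of the path, in electronic energy at B3LYP-D3(BJ)/def2-SVP in the gas phase. It also has a reaction energy of -9.7 kcal/mol between the minima at the two ends of the path, in electronic energy at ωB97M-V/def2-TZVP//B3LYP-D3(BJ)/def2-SVP in the gas phase.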